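`Fc1c(F)c(F)c(-c2ccc[c:2]([N+:4]#[C-:6])c2)c(F)c1F`

C2-C6 has to be made and C2-N4 has to be broken in `Fc1c(F)c(F)c(-c2ccc[c:2]([N+:4]#[C-:6])c2)c(F)c1F>>Fc1c(F)c(F)c(-c2ccc[c:2]([C:6]#[N:4])c2)c(F)c1F`.

The step drawn here, read from left to right, is a rearrangement of an isocyanide to a nitrile.

Notes on the reactant. It is a biaryl: two six-membered carbon rings joined by a single bond. One ring carries five fluorines, one on every carbon that is free, which makes it a pentafluorophenyl group with no hydrogen on it. The other ring carries four hydrogens and two substituents, the pentafluorophenyl group and the isocyano group. These two stand meta to each other, with one ring carbon between their points of attachment.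

C2 is the ring carbon that holds the isocyano group. That group is attached through its nitrogen, N4, and C6 is its outer carbon, bonded to N4 alone. N4 and C6 are joined by a triple bond. As drawn, N4 has a formal plus charge and C6 a formal minus charge, and C6 bears no hydrogen.

So the bonds that change are confined to three atoms: C2, N4 and C6. One bond forms and one breaks, both at C2, and C2 keeps its two ring neighbours in both drawings. The fluorinated ring is untouched, and nothing enters or leaves: the same atoms stand on each side.

In the product, C2-C6 is the new bond. C2 now bears C6 in place of N4, C6 bears the ring and the triple bond to N4, and N4 is the terminal atom of a cyano group, with no formal charge on either atom.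

Both barriers count from the reactant at its lowest located minimum, at B3LYP-D3(BJ)/def2-SVP in the gas phase, with geometries and harmonic frequencies of that level; in this class one molecule passes through the saddle point.

Zero-point energy is what a molecule's vibrations keep at absolute zero; a barrier takes in its change from starting point to saddle point.

This reaction's barrier: 42.3 kcal/mol in electronic energy, 40.7 kcal/mol with zero-point energy; the correction is -1.6 kcal/mol.

In the 192 reactions counted for this class the median correction is -1.6 kcal/mol, four in five from -1.8 kcal/mol to -1.6 kcal/mol.

A margin of 0.2 kcal/mol around the electronic barrier less 1.6 kcal/mol took in at least four in five of these reactions: keep it for a further reaction.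

Here: 40.7 kcal/mol with the median correction, 40.7 kcal/mol by the calculation: 0.0 kcal/mol apart, inside the margin.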